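Student: How high is the barrier of `c1ccc([C:9]#[N+:7][S-:8])cc1.CO[C:3]#[C:4]C>>CO[c:3]1[c:9](-c2ccccc2)[n:7][s:8][c:4]1C`, and how much of that number belongs to the level of theory?

Tutor: Start with the bonds. C9-C3 has to form and S8-C4 has to form, and nothing drawn on the left is cut apart on the way to the right. Now look at what each atom carries. One partner is a chain of three atoms, C9, N7 and S8, with a phenyl ring on C9, a positive formal charge on N7 and a negative formal charge on S8. The other partner is an alkyne, with C3 bearing the methoxy group and C4 bearing the methyl group. Each end of the chain joins one carbon of the alkyne, so a five-membered ring closes, made of C3, C9, N7, S8 and C4. Each substituent stays on the atom that held it, and in the product ring the sulfur and the nitrogen are neighbours. The step drawn here, read from left to right, is a 1,3-dipolar cycloaddition of a nitrile sulfide to an alkyne.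

The saddle point of this step and the minima on both sides were optimised at B3LYP-D3(BJ)/def2-SVP. Every other level here is a single point on those geometries, so the atoms stay where they are and only the method of getting the energy changes. That leaves two open questions. What does going to each other level do to the barrier? And what value does the barrier take at each level?

One convention for what comes: energies are given in electronic energy at B3LYP-D3(BJ)/def2-SVP in the gas phase and a barrier is counted from the separated molecules, unless something else is named.

Take the shifts in turn, beginning with a change of basis set alone. Going from B3LYP-D3(BJ)/def2-SVP to B3LYP-D3(BJ)/6-31G(d)//B3LYP-D3(BJ)/def2-SVP, in electronic energy in the gas phase, moves the barrier, counted from the separated molecules, by 0.0 kcal/mol: the two values count as about the same. Now keep the basis set of the geometry's own level and change the functional: going from B3LYP-D3(BJ)/def2-SVP to PBE0-D3(BJ)/def2-SVP//B3LYP-D3(BJ)/def2-SVP, in electronic energy in the gas phase, moves the barrier, counted from the separated molecules, by 0.0 kcal/mol: the two values count as about the same. Keep that new functional and change the basis set: going from B3LYP-D3(BJ)/def2-SVP to PBE0-D3(BJ)/def2-TZVP//B3LYP-D3(BJ)/def2-SVP, in electronic energy in the gas phase, raises the barrier, counted from the separated molecules, by 2.6 kcal/mol. Another functional on that same basis set is the next case: going from B3LYP-D3(BJ)/def2-SVP to ωB97M-V/def2-TZVP//B3LYP-D3(BJ)/def2-SVP, in electronic energy in the gas phase, raises the barrier, counted from the separated molecules, by 4.1 kcal/mol. The final level changes both functional and basis set: going from B3LYP-D3(BJ)/def2-SVP to ωB97X-D/6-311+G(d,p)//B3LYP-D3(BJ)/def2-SVP, in electronic energy in the gas phase, raises the barrier, counted from the separated molecules, by 6.2 kcal/mol.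

With the shifts in hand, we come to the barriers themselves, in the same order of levels. In the calculation, with the saddle point and the minima on both sides kept as optimised at B3LYP-D3(BJ)/def2-SVP, the barrier in electronic energy above the separated molecules in the gas phase comes to 9.9 kcal/mol at B3LYP-D3(BJ)/def2-SVP, 9.9 kcal/mol at B3LYP-D3(BJ)/6-31G(d), 9.9 kcal/mol at PBE0-D3(BJ)/def2-SVP, 12.5 kcal/mol at PBE0-D3(BJ)/def2-TZVP, 14.0 kcal/mol at ωB97M-V/def2-TZVP and 16.1 kcal/mol at ωB97X-D/6-311+G(d,p).

Now the reaction energy, level by level, in that order again. For the geometry's own level the calculation arrives at a -83.2 kcal/mol reaction energy at B3LYP-D3(BJ)/def2-SVP in the gas phase, in electronic energy, between the separate, relaxed molecules of the two sides. The single point with the changed basis set yields a -84.4 kcal/mol reaction energy at B3LYP-D3(BJ)/6-31G(d)//B3LYP-D3(BJ)/def2-SVP in the gas phase, in electronic energy, between the separate, relaxed molecules of the two sides. The two levels with the second functional come to a -93.1 kcal/mol reaction energy at PBE0-D3(BJ)/def2-SVP//B3LYP-D3(BJ)/def2-SVP in the gas phase, in electronic energy, between the separate, relaxed molecules of the two sides and a -91.7 kcal/mol reaction energy at PBE0-D3(BJ)/def2-TZVP//B3LYP-D3(BJ)/def2-SVP in the gas phase, in electronic energy, between the separate, relaxed molecules of the two sides. The remaining two levels stand at a -90.5 kcal/mol reaction energy at ωB97M-V/def2-TZVP//B3LYP-D3(BJ)/def2-SVP in the gas phase, in electronic energy, between the separate, relaxed molecules of the two sides and a -85.8 kcal/mol reaction energy at ωB97X-D/6-311+G(d,p)//B3LYP-D3(BJ)/def2-SVP in the gas phase, in electronic energy, between the separate, relaxed molecules of the two sides.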